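Which bonds have to be made and broken in `CCCc1ccc[c:7]([N:6]=[N+:5]=[N-:4])[n:9]1>>CCCc1ccc[c:7]2[n:6][n:5][n:4][n:9]12`? The step drawn here, read from left to right, is an azide-tetrazole ring closure. N9-N4 is the bond that forms, and as drawn no bond breaks.

What does the reactant hold? It is a pyridine ring with a substituent on each of the two ring carbons bonded to the ring nitrogen N9. C7 carries the azide chain of N6, N5 and N4, with a formal plus charge on N5 and a formal minus charge on N4. The other carbon next to N9 carries a propyl group.

What sits at the reacting atoms? N9 has two ring bonds and no formal charge. N4 is the end of the chain, bonded to N5 alone.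

What is new in the product? N9-N4 closes a five-membered ring of C7, N6, N5, N4 and N9, fused to the six-membered ring through C7 and N9. N9 now bears three bonds, the formal charges are gone, and C7-N6 gains double-bond character.

Electronic energies in the gas phase, barriers from the reactant at its lowest located minimum; both levels on geometries from B3LYP-D3(BJ)/def2-SVP. The barrier of this step: 23.2 kcal/mol at M06-2X/def2-TZVP; 20.0 kcal/mol at ωB97M-V/def2-TZVP; the move, -3.2 kcal/mol. In its class, 430 steps computed alike, the same change comes to -3.4 kcal/mol in the median and to between -3.6 kcal/mol and -2.9 kcal/mol in eight of ten: this step lies inside that span. For a next step of this class computed alike, add the class's median to its barrier at M06-2X/def2-TZVP and allow 0.5 kcal/mol either way for the barrier at ωB97M-V/def2-TZVP: of the steps counted, eight of ten or more bear that out. With no median added, this step's two barriers, 23.2 kcal/mol and 20.0 kcal/mol, are 3.2 kcal/mol apart; adding the median gives 19.8 kcal/mol and leaves 0.2 kcal/mol: within the allowance. The 430 steps counted include this step.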